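Start with the bonds to make and break in `COC(OC)[C-:3]([CH:6]=[CH2:9])[N+:2](C)=[CH2:7]>>COC(OC)[C:3]1=[CH:6][CH2:9][CH2:7][N:2]1C`. C7-C9 is the one new bond, and it closes the ring. Nothing in the drawing breaks outright. N2-C7 drops to a single bond, C6-C9 drops to a single bond, and C3-C6 rises to a double bond. On the left, C3 carries a formal minus charge and N2 a formal plus charge; the right side has no formal charges. The product has a five-membered ring containing one nitrogen. The step drawn here, read from left to right, is a 1,5-electrocyclisation of a C-vinyl azomethine ylide.

How high is the climb to the saddle point? From which point is it counted? How far does the number move with the level, and with a continuum around the molecule?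

Convention for these notes: unless something else is named, an energy here is an electronic energy at ωB97M-V/def2-TZVP on geometries from B3LYP-D3(BJ)/def2-SVP in the gas phase, and a barrier is counted from the reactant at its lowest located minimum. For this ring closure the calculation gives a barrier of 9.8 kcal/mol in electronic energy above the reactant at its lowest located minimum at ωB97M-V/def2-TZVP//B3LYP-D3(BJ)/def2-SVP in the gas phase.

Now the starting point. One molecule takes part, so there are no separated partners to count from. The same saddle point also has a barrier of 9.1 kcal/mol in electronic energy above the minimum at the reactant end of the path at ωB97M-V/def2-TZVP//B3LYP-D3(BJ)/def2-SVP in the gas phase.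

Same saddle point, same minima, other levels: what does each give? With the saddle point and the minima on both sides kept as optimised at B3LYP-D3(BJ)/def2-SVP, the barrier in electronic energy above the reactant at its lowest located minimum in the gas phase comes to 11.4 kcal/mol at B3LYP-D3(BJ)/def2-SVP, 10.6 kcal/mol at B3LYP-D3(BJ)/6-31G(d), 11.2 kcal/mol at M06-2X/def2-TZVP, 10.2 kcal/mol at ωB97X-D/def2-SVP and 9.8 kcal/mol at ωB97M-V/def2-TZVP.

Each of those levels also has its own shift to write down. Set against B3LYP-D3(BJ)/def2-SVP, B3LYP-D3(BJ)/6-31G(d)//B3LYP-D3(BJ)/def2-SVP moves the barrier, counted from the reactant at its lowest located minimum, by 0.8 kcal/mol, which counts as about the same, both in electronic energy in the gas phase. Next, set against B3LYP-D3(BJ)/def2-SVP, M06-2X/def2-TZVP//B3LYP-D3(BJ)/def2-SVP moves the barrier, counted from the reactant at its lowest located minimum, by 0.2 kcal/mol, which counts as about the same, both in electronic energy in the gas phase. And then, set against B3LYP-D3(BJ)/def2-SVP, ωB97X-D/def2-SVP//B3LYP-D3(BJ)/def2-SVP lowers the barrier, counted from the reactant at its lowest located minimum, by 1.2 kcal/mol, both in electronic energy in the gas phase.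

The remaining question on the barrier: what does a continuum around the molecule do to it? Going from the gas phase to a conductor-like polarizable continuum model of acetonitrile at B3LYP-D3(BJ)/def2-SVP, in electronic energy, moves the barrier, counted from the reactant at its lowest located minimum, by 0.7 kcal/mol, which counts as about the same. With the other model of that solvent, going from the gas phase to the SMD (solvation model based on density) continuum model of acetonitrile at B3LYP-D3(BJ)/def2-SVP, in electronic energy, lowers the barrier, counted from the reactant at its lowest located minimum, by 1.4 kcal/mol. Turning to the second solvent, going from the gas phase to a conductor-like polarizable continuum model of toluene at B3LYP-D3(BJ)/def2-SVP, in electronic energy, moves the barrier, counted from the reactant at its lowest located minimum, by 0.4 kcal/mol, which counts as about the same. And with its other model, going from the gas phase to the SMD (solvation model based on density) continuum model of toluene at B3LYP-D3(BJ)/def2-SVP, in electronic energy, moves the barrier, counted from the reactant at its lowest located minimum, by 0.9 kcal/mol, which counts as about the same.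

That leaves where the step leads, which is the neutral ring `COC(OC)C1=CCCN1C`. The step has a -47.0 kcal/mol reaction energy in electronic energy between the minima at the two ends of the path at ωB97M-V/def2-TZVP//B3LYP-D3(BJ)/def2-SVP in the gas phase. It also has a -39.9 kcal/mol reaction energy in electronic energy between the minima at the two ends of the path at B3LYP-D3(BJ)/def2-SVP in the gas phase.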